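In `c1ccc([CH:3]=[N+:8]=[N-:9])cc1.NC(=O)[CH:2]=[CH2:4]>>NC(=O)[C@H:2]1[C@H:3](c2ccccc2)[N:8]=[N:9][CH2:4]1`, two bonds have to be made, C3-C2 and N9-C4, and no atom leaves either molecule. As drawn, from left to right, this step is a 1,3-dipolar cycloaddition of a diazo compound to an alkene.

The diazo compound, `[N-:9]=[N+:8]=[CH:3]c1ccccc1`, is phenyldiazomethane: C3 carries the phenyl ring and is double-bonded to N8. In this drawing N8 bears the formal positive charge and the terminal atom N9 bears the formal negative charge. The alkene, `[CH2:4]=[CH:2]C(N)=O`, is acrylamide, with a primary amide group on C2 and a methylene end at C4. The product, `NC(=O)[C@@H:2]1[CH2:4][N:9]=[N:8][C@H:3]1c1ccccc1`, is a single neutral molecule in which both formal charges are gone. Its ring has five members, three carbons and two nitrogens. The new bond C3-C2 joins the carbon bearing the phenyl ring to the carbon bearing the amide group, and these two groups stand on neighbouring ring atoms. The new bond N9-C4 joins the terminal nitrogen of the diazo unit to the methylene end of the alkene. C3-N8 drops to a single bond, and C2-C4 drops to a single bond; both atoms of each pair stay joined in the product. C2 and C3 are stereocentres in the product, and the drawing specifies the configuration of each.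

The geometries, the harmonic frequencies and the energies all come from one level, B3LYP-D3(BJ)/def2-SVP in the gas phase; the two reaction energies told here are taken between the separate, relaxed molecules of the two sides, as the product side's energy less the reactant side's; the class is one in which two molecules become one; 298.15 K, every species an ideal gas at 1 atm. The electronic reaction energy of this step, -31.0 kcal/mol, becomes -13.0 kcal/mol in free energy: the correction amounts to +18.0 kcal/mol. By itself the entropy term is +14.4 kcal/mol: of two molecules' translation and rotation only one molecule's is left in the product; the remaining +3.6 kcal/mol of the correction comes from zero-point energy and thermal enthalpy. Leaving the class aside and counting all 22,021 computed steps in which two molecules become one, none larger than 28 non-hydrogen atoms, the median of the corrections is +18.1 kcal/mol and four in five fall between +16.1 kcal/mol and +19.7 kcal/mol; for a similar step of a class not counted here: add 18.1 kcal/mol to its electronic reaction energy; margin 2.0 kcal/mol. That margin comes from the classes counted, most of them cycloadditions, and does not hold for every class: many steps that join two molecules add only about 15 kcal/mol. Narrowed to this class (719 counted steps) the median correction is +18.4 kcal/mol and four in five fall between +17.2 kcal/mol and +19.5 kcal/mol; the step told here stands inside that range. The class's rule gives a further step's reaction energy in free energy as its electronic reaction energy plus 18.4 kcal/mol, give or take 1.2 kcal/mol, that range's farthest reach from its median; it is the correction's spread that the margin measures: how accurate the reaction energy is at this level is another matter. For this step the coarser estimate is -12.9 kcal/mol, the computed value -13.0 kcal/mol: 0.1 kcal/mol away, inside the coarser rule's margin of 2.0 kcal/mol. With the class known, -31.0 kcal/mol plus 18.4 kcal/mol comes to -12.6 kcal/mol, which leaves 0.4 kcal/mol to the computed -13.0 kcal/mol, inside the class's margin of 1.2 kcal/mol; here the coarser rule comes nearer.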